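Look at the atoms that react in `C[C:9]#[N+:1][CH2-:2].C[C:3](C(F)F)=[O:8]>>C[C:9]1=[N:1][CH2:2][O:8][C@@:3]1(C)C(F)F`, and ask what each one carries. On the left you have a methyl group on C9, two hydrogens on C2, and on C3 a methyl group and a difluoromethyl group beside the carbonyl oxygen O8. The step drawn here, read from left to right, is a 1,3-dipolar cycloaddition of a nitrile ylide to a carbonyl group. Which molecules are you dealing with? The nitrile ylide `[CH2-:2][N+:1]#[C:9]C` has a reacting chain that runs C9, N1, C2, with a formal positive charge on N1, a formal negative charge on C2 and a carbon-nitrogen triple bond at the C9 end. The ketone `C[C:3](=[O:8])C(F)F` brings the carbon-oxygen double bond C3-O8. On the right stands one molecule, `C[C:9]1=[N:1][CH2:2][O:8][C@@:3]1(C)C(F)F`, a five-membered ring of C9, N1, C2, O8 and C3 with no formal charge on any atom. What is new on that side? C9-C3 forms, and C2-O8 forms and closes the ring: two new bonds. Does anything break? No bond is lost outright. C3-O8 drops to a single bond, and the triple bond of the ylide appears as a ring double bond in the product. And C3? It now bears four different groups, and the product is drawn with one configuration at that centre. The level is B3LYP-D3(BJ)/def2-SVP in the gas phase, for geometries and harmonic frequencies too; each reaction energy is the difference between the separate, relaxed molecules of the two sides: what the product side has, less what the reactant side has; the class is one in which two molecules become one; free energies are for ideal gases at 298.15 K, each species at 1 atm. This step's reaction energy: -60.3 kcal/mol in electronic energy, -40.1 kcal/mol in free energy; the correction is +20.2 kcal/mol. +16.1 kcal/mol is the entropy term by itself: two freely moving molecules have become one, which trades translation and rotation for vibration; the rest of the correction, +4.1 kcal/mol, is zero-point energy and thermal enthalpy. Taking every class together, over 22,021 computed steps in which two molecules become one, none larger than 28 non-hydrogen atoms, the middle one of the corrections is +18.1 kcal/mol; four in five stay between +16.1 kcal/mol and +19.7 kcal/mol; for a step whose class is not counted, that gives: electronic reaction energy plus 18.1 kcal/mol, margin 2.0 kcal/mol. The margin is too narrow for some kinds of joining, though, whose correction is only about 15 kcal/mol. Narrowed to this class (51 counted steps) the median correction is +19.9 kcal/mol and four in five fall between +18.4 kcal/mol and +20.6 kcal/mol; this step's own correction lies inside that range. On a further step of the class the estimate of the reaction energy in free energy is its electronic reaction energy plus 19.9 kcal/mol, give or take 1.5 kcal/mol, as far as that range reaches from the median; neither margin says how accurate a reaction energy is at this level: each measures the spread of the correction. For this step the coarser estimate is -42.2 kcal/mol, the computed value -40.1 kcal/mol: 2.1 kcal/mol away, outside the coarser rule's margin of 2.0 kcal/mol. By the class's rule the estimate is -60.3 kcal/mol plus 19.9 kcal/mol, or -40.4 kcal/mol: a gap of 0.3 kcal/mol to the computed -40.1 kcal/mol, inside that rule's margin of 1.5 kcal/mol; of the two the class's rule lands nearer.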